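`O=[C:8]=[CH:5]Cl.FC(F)C[CH:4]=[O:7]>>O=[C:8]1[C@@H:5](Cl)[C@H:4](CC(F)F)[O:7]1`

`O=[C:8]=[CH:5]Br.FC(F)C[CH:4]=[O:7]>>O=[C:8]1[C@@H:5](Br)[C@H:4](CC(F)F)[O:7]1`

One class holds both reactions shown: taken from left to right as drawn, either one is a [2+2] cycloaddition of a ketene with a carbonyl compound to a beta-lactone.

Both reactions share the same aldehyde, with C4 doubly bonded to O7 and a two-carbon chain on C4 that ends in two fluorines. In the chloro member, that aldehyde stands on the left-hand side beside a ketene: C8 is doubly bonded to its oxygen and to C5, and C5 carries chlorine. The left-hand side of the bromo member differs in one place, with bromine on C5. Each right-hand side is one molecule, a beta-lactone with a four-membered ring of three carbons and one oxygen. For both members the new bonds are C5-C4 and C8-O7, so two bonds form and the two molecules become one. C5-C8 drops to a single bond, and C4-O7 drops to a single bond. The one group changed from member to member is the halogen. It sits directly on C5, an atom whose bonds change, on both sides of each reaction. On the right-hand side, C5 is a ring carbon bonded to C4 and C8.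

Lower means further towards the negative; at 1.0 kcal/mol or less apart, two reaction energies are too close to call; only the level changes; the reaction energies stay electronic and in the gas phase; for both members the reaction energy is taken between the separate, relaxed molecules of the two sides, right-hand side less left-hand side; structures are not part of the comparison: reactants and products are those optimised at B3LYP-D3(BJ)/def2-SVP for both levels.

Taken at M06-2X/def2-TZVP, the reaction energy is -36.8 kcal/mol in the chloro member's case and -35.7 kcal/mol in the bromo member's; the two differ by 1.1 kcal/mol, with the chloro member the lower.

For the reaction energy at ωB97M-V/def2-TZVP the calculation returns -38.4 kcal/mol for the chloro member and -37.1 kcal/mol for the bromo member; the chloro member's reaction energy is the lower of the two, by 1.3 kcal/mol.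

Run the bromo member's reaction forwards and the chloro member's backwards, on paper: the energy of that exchange is the bromo member's reaction energy less the chloro member's.

The chloro member's reaction energy shifts by -1.6 kcal/mol between M06-2X/def2-TZVP and ωB97M-V/def2-TZVP; the bromo member's shifts by -1.4 kcal/mol; with its sign, the difference is +1.1 kcal/mol before and +1.3 kcal/mol after the change, 0.2 kcal/mol apart.

For 461 pairs from 357 reactions of the class, the median shift of a reaction energy is 1.6 kcal/mol in size, the median change of a difference 0.3 kcal/mol; eight in ten differences change by 0.5 kcal/mol or less; for the 388 pairs that can be ranked at M06-2X/def2-TZVP, the ranking at ωB97M-V/def2-TZVP is the same in 384, reversed in none and too close to call in 4; that count includes this pair.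

On a further pair from this class, carry the difference at M06-2X/def2-TZVP over unchanged; eight times out of ten the difference at ωB97M-V/def2-TZVP lies within 0.5 kcal/mol of that; the ranking is kept in 384 of 388 ranked pairs; single reaction energies are shifted at least twice as much, 1.6 kcal/mol against 0.3 kcal/mol in the median; the counts compare one setting with the other and give no verdict on either level.

This pair: a change of 0.2 kcal/mol in the difference, within the 0.5 kcal/mol that covers eight pairs in ten; the ranking is the same both times: the chloro member lies lower at M06-2X/def2-TZVP and at ωB97M-V/def2-TZVP.

How often such an estimate holds was counted on some computed cases of the class; for further cases it may hold less often.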